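`N#C[C:9]#[N+:1][O-:7].C1CC[C:8](=[S:6])C1`

What changes in this ring-forming reaction when the methyl group on C9 gives way to a cyano group?

Let us begin with what both reactions share. The partner is the same five-membered ring thione, `C1CC[C:8](=[S:6])C1`, with C8 double-bonded to S6. The other molecule always holds the chain of C9, N1 and O7, with C9 triple-bonded to N1 and O7 on N1. Here is the cyano reaction as drawn: `N#C[C:9]#[N+:1][O-:7].C1CC[C:8](=[S:6])C1>>N#C[C:9]1=[N:1][O:7][C:8]2(CCCC2)[S:6]1`. Here is the methyl one: `C[C:9]#[N+:1][O-:7].C1CC[C:8](=[S:6])C1>>C[C:9]1=[N:1][O:7][C:8]2(CCCC2)[S:6]1`. In each, C9-S6 forms, O7-C8 forms, C9-N1 drops to a double bond, and S6-C8 drops to a single bond. At the transition state of each, the reacting atoms form a ring of five atoms.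

The one difference is the group on C9, and C9 is itself an atom that gains a bond. The change therefore sits directly on a reacting atom. Does it alter the barrier? Does it touch C9-S6, the bond at its own atom, or the other new bond, or both?

Take the barrier. Unless something else is named, barriers are counted from the separated molecules and given in electronic energy, in the gas phase, at ωB97M-V/def2-TZVP//B3LYP-D3(BJ)/def2-SVP. In the calculation, going from the methyl member to the cyano member raises the barrier in electronic energy above the separated molecules at ωB97M-V/def2-TZVP//B3LYP-D3(BJ)/def2-SVP in the gas phase by 2.6 kcal/mol, from 4.0 kcal/mol to 6.6 kcal/mol.

Now look inside each transition state. By bond order is meant the Wiberg bond order in the IAO basis, at B3LYP-D3(BJ)/def2-SVP. How far has C9-S6, the bond at the atom carrying the group, come in each member? The calculation reports that the two members are about the same in the mean share of their change in bond order that the two forming bonds have made and the share of its change in bond order that C9-S6 has made, all at the transition state. Then turn to the other new bond, at the opposite side of the ring. At O7-C8, the share of its change in bond order that O7-C8 has made at the transition state of the methyl member, 24%, is larger than that at the transition state of the cyano member, 15%. How evenly do the two new bonds change? The synchronicity at the transition state of the cyano member, 0.68, is smaller than that at the transition state of the methyl member, 0.93. Where on the path do these saddle points stand? The transition state is early in both members. And where does the step end? The reaction energy in electronic energy between the separate, relaxed molecules of the two sides at ωB97M-V/def2-TZVP//B3LYP-D3(BJ)/def2-SVP in the gas phase for the methyl member, -46.1 kcal/mol, and that for the cyano member, -46.9 kcal/mol, are about the same.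

Last, a second pair of barriers for you to set beside the first: the barrier in electronic energy above the separated molecules at B3LYP-D3(BJ)/def2-SVP in the gas phase for the methyl member, 0.1 kcal/mol, is lower than that for the cyano member, 2.8 kcal/mol.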